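`[CH2:7]=[O+:6][O-:8].C[C:9](C(F)(F)F)=[CH2:4]`

The bonds C7-C9 and O8-C4 are the ones to look for in the drawn reaction, `[CH2:7]=[O+:6][O-:8].C[C:9](C(F)(F)F)=[CH2:4]>>C[C@:9]1(C(F)(F)F)[CH2:7][O:6][O:8][CH2:4]1`. The step drawn here, read from left to right, is a 1,3-dipolar cycloaddition of a carbonyl oxide to an alkene. On the left stands the carbonyl oxide `[CH2:7]=[O+:6][O-:8]`, a chain of three atoms, C7, O6 and O8, with a formal positive charge on O6 and a formal negative charge on O8. C7 is a methylene carbon, double-bonded to O6. Beside it stands the alkene `[CH2:4]=[C:9](C)C(F)(F)F`, in which C9 carries a methyl group and a trifluoromethyl group and is double-bonded to the methylene carbon C4. On the right stands one neutral molecule, `C[C:9]1(C(F)(F)F)[CH2:7][O:6][O:8][CH2:4]1`, a ring of five atoms in which O6 and O8 are neighbours and C9 lies between C7 and C4. C7-C9 forms between the methylene carbon of the carbonyl oxide and the alkene carbon that bears the two groups. O8-C4 forms between the negatively charged oxygen and the methylene end of the alkene. The drawing shows no bond that breaks outright: C7-O6 drops to a single bond, and C9-C4 drops to a single bond. C9 has four carbon neighbours in the product. Reaction energies are differences between the separate, relaxed molecules of the two sides; one set of geometries, optimised at B3LYP-D3(BJ)/def2-SVP, serves both levels; the energies are electronic, in the gas phase. The reaction energy of this step is -61.8 kcal/mol at B3LYP/def2-SVP, -67.1 kcal/mol at B3LYP-D3(BJ)/def2-SVP, a shift of -5.3 kcal/mol. For this class (241 counted steps), the same change of level shifts the reaction energy by -5.2 kcal/mol in the median, by -6.5 kcal/mol to -4.5 kcal/mol in eight of ten; among those counted, this step lies inside that span. On a further step of the class, take 5.2 kcal/mol off its reaction energy at B3LYP/def2-SVP to estimate the one at B3LYP-D3(BJ)/def2-SVP, usually to within 1.3 kcal/mol, that span's farthest reach from its median; the margin is on the shift between the two levels alone, not on how accurate either level is. On this step: -61.8 kcal/mol less 5.2 kcal/mol gives -67.0 kcal/mol; at B3LYP-D3(BJ)/def2-SVP the calculation gives -67.1 kcal/mol; 0.1 kcal/mol apart, inside the margin.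

How often such an estimate holds was counted on some computed cases of the class; for further cases it may hold less often.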